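In `[CH3:5][OH:9].C/[N:7]=[CH:3]/C1OCCO1>>[CH2:5]=[O:9].C[NH:7][CH2:3]C1OCCO1`, H5-C3 and H9-N7 have to be made, and H5-C5 and O9-H9 have to be broken. As drawn, from left to right, this step is an uncatalysed transfer of two hydrogens from an alcohol to an imine.

Two molecules stand on the left. The alcohol is methanol, `[CH3:5][OH:9]`: C5 carries O9, H5 and two further hydrogens, and O9 carries H9. The imine is `C/[N:7]=[CH:3]/C1OCCO1`. Its N7 is double-bonded to C3 and carries a methyl group. C3 carries one hydrogen and a ring carbon. The ring has five members, two oxygens and three carbons, and the carbon attached to the imine stands between the two oxygens.

Two molecules stand on the right as well. Formaldehyde, `[CH2:5]=[O:9]`, comes from the methanol: C5-O9 rises to a double bond, C5 has two hydrogens, and O9 has none. The amine is `C[NH:7][CH2:3]C1OCCO1`, and in it C3-N7 drops to a single bond. N7 carries the former H9, the methyl group and C3, a secondary amine. C3 is a methylene carbon with the former H5 and its original hydrogen, placed between N7 and the ring. No atom on either side carries a formal charge.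

Only the level of the energy changes: the geometries are those of B3LYP-D3(BJ)/def2-SVP; by reaction energy is meant the difference between the separate, relaxed molecules of the two sides; all energies are electronic energies in the gas phase. From M06-2X/def2-TZVP to ωB97M-V/def2-TZVP this step's reaction energy goes from -1.2 kcal/mol to -2.2 kcal/mol: a shift of -1.0 kcal/mol. In this class, with 168 steps counted, the same change of level shifts the reaction energy by -1.2 kcal/mol in the median, by -1.6 kcal/mol to -0.9 kcal/mol in eight of ten; among those counted, this step lies inside that span. As to a further step of the class, take 1.2 kcal/mol off the value at M06-2X/def2-TZVP, and the result estimates its reaction energy at ωB97M-V/def2-TZVP, usually to within 0.4 kcal/mol, as far as that span reaches from the median; the margin tells how well the one level can stand in for the other in this class, not how accurate either is. Applied to this step, the rule turns -1.2 kcal/mol into -2.4 kcal/mol (less 1.2 kcal/mol); at ωB97M-V/def2-TZVP the calculation gives -2.2 kcal/mol; the difference, 0.2 kcal/mol, is inside the margin.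

How often such an estimate holds was counted on some computed cases of the class; for further cases it may hold less often.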